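What barrier and what transition state belong to the step `O=C[C:4](=[CH2:7])[CH2:6][O:9][C:3]#[N:8]>>O=C[C:4]([CH2:7][N:8]=[C:3]=[O:9])=[CH2:6]`?

The forecaster pictured the six atoms running from N8 through C3, O9, C6 and C4 to C7 closing into a cyclic transition state. The step drawn here, read from left to right, is a [3,3]-sigmatropic rearrangement of an allylic cyanate or thiocyanate to an isocyanate or isothiocyanate.

The drawing shows what has to change. In the reactant, O9 is joined to C6 and to C3, and a triple bond links C3 to N8. C4 carries the aldehyde group, a double bond to C7 and a single bond to C6. In the same step N8-C7 forms, O9-C6 breaks, C4-C7 drops to a single bond and C6-C4 rises to a double bond. In the drawn product, N8-C3 and C3-O9 are both double bonds, and the aldehyde group still stands on C4.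

The forecaster judged the cyanate group an excellent partner for this step. It reasoned that the isocyanate should be far more stable than the cyanate, so the step should run strongly downhill and be intrinsically easy. The forecaster thought the aldehyde would be conjugated with the alkene on both sides of the arrow, so it should neither stabilize nor destabilize the termini strongly. The forecaster concluded that the barrier should lie close to that of the parent allyl cyanate. For the geometry, the forecaster expected O9-C6 to be only moderately stretched at the transition state. N8-C7 should still be long at that point. The forecaster reasoned that bond breaking should run somewhat ahead of bond making. The forecaster concluded that both changes would be partial, so the transition state should count as central.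

The calculation answers with one saddle point, which has a single imaginary frequency of 349i cm-1. Along the way from reactant to product, the path has a single stage.

The first matter is the pair of bonds at the two ends of the chain. The bond that breaks begins with an O9-C6 distance of 1.47 Å at the reactant end of the path and reaches an O9-C6 distance of 1.97 Å at the transition state. The forecast of 1.95 Å for O9-C6 proved 0.02 Å too short, which counts as a hit. For the new bond, the path gives an N8-C7 distance of 1.44 Å at the product end of the path and an N8-C7 distance of 2.29 Å at the transition state. The forecast of 2.15 Å for N8-C7 proved 0.14 Å too short, which counts as a hit.

The next matter is how far each bond has come at the saddle point, and here by bond order is meant the Wiberg bond order in the IAO basis, by charge the IAO charge, at B3LYP-D3(BJ)/def2-SVP. The two bonds at the ends of the chain appear as N8-C7 with a bond order of 0.24 at the transition state and O9-C6 with a bond order of 0.39. The cyanate part of the ring shows C3-O9 with a bond order of 1.51 and N8-C3 with a bond order of 2.36. The allyl part shows C6-C4 with a bond order of 1.33 and C4-C7 with a bond order of 1.50.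

The charges on the four atoms at the two ends come next. The nitrogen goes from -0.31 e on N8 at the reactant end of the path to -0.38 e on N8 at the transition state. Its carbon partner goes from -0.21 e on C7 at the reactant end of the path to -0.13 e on C7 at the transition state. The oxygen goes from -0.28 e on O9 at the reactant end of the path to -0.35 e on O9 at the transition state. The carbon it leaves goes from -0.05 e on C6 at the reactant end of the path to -0.09 e on C6 at the transition state.

The motion across the saddle point involves both bonds: N8-C7 makes up 46% of the stretching of the two forming and breaking bonds in the imaginary mode, and O9-C6 makes up 54% of the stretching of the two forming and breaking bonds in the imaginary mode. In terms of progress, N8-C7 has made 24% of its change in bond order at the transition state, and O9-C6 has made 55% of its change in bond order. At the transition state, N8-C7 is less advanced than O9-C6. On average the two forming and breaking bonds stand at 39% of their change in bond order at the transition state. On the look of the transition state, the blind forecast that the transition state would be central does not hold: the transition state is early.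

The energies remain, and unless the sentence names something else, read every energy as electronic energy at ωB97M-V/def2-TZVP on geometries from B3LYP-D3(BJ)/def2-SVP in the gas phase and every barrier as measured from the reactant at its lowest located minimum. The step as a whole comes with a -27.3 kcal/mol reaction energy at ωB97M-V/def2-TZVP//B3LYP-D3(BJ)/def2-SVP in the gas phase, in electronic energy, between the reactant and the product, each at its lowest located minimum. To pass the saddle point, the reactant has to cross a barrier of 19.4 kcal/mol at ωB97M-V/def2-TZVP//B3LYP-D3(BJ)/def2-SVP in the gas phase, in electronic energy, above the reactant at its lowest located minimum. The blind forecast of 24.0 kcal/mol for the barrier in electronic energy above the reactant at its lowest located minimum at ωB97M-V/def2-TZVP//B3LYP-D3(BJ)/def2-SVP in the gas phase proved 4.6 kcal/mol too high.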